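Student: How do two hydrogens get from this alcohol to this imine, and how high is the climb?

Tutor: Start with what is drawn: `FC(F)[CH2:5][OH:9].C/[N:6]=[CH:4]/c1ccccc1Cl>>FC(F)[CH:5]=[O:9].C[NH:6][CH2:4]c1ccccc1Cl`. On the left, C5 bears the difluoromethyl group, the oxygen O9 with its H9, and H5. C4 bears a benzene ring with a chlorine on the neighbouring ring carbon, and a double bond joins it to N6. N6 bears a methyl group. On the right, a double bond joins C5 and O9, a single bond joins C4 and N6, the former H5 sits on C4 and the former H9 sits on N6.

As drawn, from left to right, this step is an uncatalysed transfer of two hydrogens from an alcohol to an imine.

Reading the two sides against each other, H5-C4 and H9-N6 form, while H5-C5 and O9-H9 break. C5-O9 rises to a double bond and C4-N6 drops to a single bond.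

From the structures alone, what might one say? The forecaster reasoned that the difluoromethyl group on C5 would make H5 a poor hydride donor. It reasoned that both partners would have to distort with no metal or Lewis acid to polarize the imine, and it judged the barrier from these costs. It expected H9 to start moving from O9 to N6 ahead of H5, because partial proton transfer should make C4 electrophilic enough to take the hydride. The forecaster concluded that the transition state would be late, since the proton should be largely across and the hydride should still be in mid-transfer. It expected one continuous stage with a single saddle point and no intermediate.

Now to the calculation. For all that comes, unless the sentence names something else, read every energy as electronic energy at B3LYP-D3(BJ)/def2-SVP in the gas phase and every barrier as measured from the complex of the two partners. The bond orders are of Wiberg's kind, in the IAO basis and the charges are IAO charges.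

Where does the transition state lie? The transition state is reached at 49% of the stretch of the path in which the bonds change. The atoms to watch are H5 and H9. Once 49% of the stretch of the path in which the bonds change lies behind, the electronic energy at B3LYP-D3(BJ)/def2-SVP in the gas phase has come to 30.4 kcal/mol above the complex of the two partners; H5-C4 measures 1.52 Å (bond order 0.34), H9-N6 measures 1.08 Å (0.71), H5-C5 measures 1.29 Å (0.56), O9-H9 measures 1.54 Å (0.18).

For the climb to this saddle point, the calculation gives a barrier of 37.6 kcal/mol above the complex of the two partners, in electronic energy at ωB97M-V/def2-TZVP//B3LYP-D3(BJ)/def2-SVP in the gas phase. The path's own barrier is a barrier of 30.4 kcal/mol above the complex of the two partners, in electronic energy at B3LYP-D3(BJ)/def2-SVP in the gas phase. The blind forecast of 40.0 kcal/mol for the barrier in electronic energy above the complex of the two partners at B3LYP-D3(BJ)/def2-SVP in the gas phase was 9.6 kcal/mol too high.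

Taking all four forming and breaking bonds at once, where does the saddle point stand? The blind forecast that the transition state would be late does not hold: at the transition state the four forming and breaking bonds stand, on average, at 58% of their change in bond order; under 40% counts as early and over 60% as late, so it is central; the per cent of the stretch measures something else, the place on the way.

In what sequence do the bonds at H5 and H9 move? The blind forecast that O9-H9 would change before H5-C5 along the path holds: along the path O9-H9 changes before H5-C5. On H9, O9-H9 is half changed at 34% of the stretch of the path in which the bonds change, and H9-N6 is half changed at 34% of that stretch. On H5, H5-C5 is half changed at 53% of that stretch, and H5-C4 is half changed at 55% of that stretch.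

And how many stages does the path have? The blind forecast that the path would run in one stage holds: the path has a single stage.

Turn again to H5-C5 and O9-H9. Once 97% of the stretch of the path in which the bonds change lies behind, the electronic energy at B3LYP-D3(BJ)/def2-SVP in the gas phase has come to 14.6 kcal/mol above the complex of the two partners; H5-C4 measures 1.13 Å (bond order 0.85), H9-N6 measures 1.02 Å (0.86), H5-C5 measures 1.98 Å (0.05), O9-H9 measures 1.87 Å (0.04).

The path goes on beyond the point at 97% of that stretch: the energy there is still 7.3 kcal/mol above the minimum at the product end of the path. The path closes with a 7.3 kcal/mol reaction energy between the minima at the two ends of the path, in electronic energy at B3LYP-D3(BJ)/def2-SVP in the gas phase.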